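Whoever forecasts this step blind could see the structures, the bonds that change, the level, the medium and what was asked, and could see no number of the calculation. The reaction in view is this one: `Clc1cccc([N:2]=[N+:5]=[N-:8])c1.C=CC(=O)[CH:1]=[CH2:9]>>C=CC(=O)[C@@H:1]1[N:2](c2cccc(Cl)c2)[N:5]=[N:8][CH2:9]1`. As drawn, from left to right, this step is a 1,3-dipolar cycloaddition of an azide to an alkene. Partner A is `[N-:8]=[N+:5]=[N:2]c1cccc(Cl)c1`, which bears N2, N5 and N8, and partner B is `C=CC(=O)[CH:1]=[CH2:9]`, which bears C1 and C9.

On partner A the chlorine-bearing aryl group stands on N2, N5 is the central nitrogen and N8 is the terminal one. As drawn, N5 bears a positive formal charge and N8 a negative one. On partner B, C1 is the vinyl carbon joined to the carbonyl carbon, and C9 is the methylene end of the same vinyl arm. The second vinyl arm stays attached to the carbonyl carbon and takes no part in the drawn change. Two bonds form, N2-C1 and N8-C9, and a five-membered ring closes from C1, N2, N5, N8 and C9. In the drawn product, C1-C9 drops to a single bond and N2-N5 drops to a single bond, while a double bond joins N5 and N8 and the formal charges are gone.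

The forecaster judged partner B to be the electron-poor partner of the pair. It reasoned that C9 should carry the largest coefficient of the empty orbital. It mistakenly thought N8 the most nucleophilic atom of the azide and judged N2 to be less nucleophilic, though the nucleophilic end of an azide is the substituted nitrogen, here N2. The forecaster assumed that the chlorine would leave this picture unchanged. On that mistaken ranking, the main interaction was expected to run from the filled azide orbital on N8 toward C9. The forecaster expected N8-C9 to be the shorter forming bond at the saddle point, and it expected N2-C1 to stay noticeably longer. For the barrier the forecaster reasoned by analogy with aryl azides and acrylate-type partners. From that analogy it guessed a value for the barrier. The forecaster expected a central transition state.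

How long are the forming bonds at the saddle point? The reacting atoms of the optimised structure form a ring of five atoms, and the arrangement is s-cis, with the oxygen of the carbonyl group on C1 on the same side of its bond to C1 as the double bond C1-C9. At one end of this ring the calculation has N2-C1 measuring 2.24 Å at the transition state, with N2-C1 measuring 1.46 Å at the product end of the path. The blind forecast of 2.36 Å for N2-C1 at the transition state proved 0.12 Å too long, which counts as a hit. The opposite end of the ring shows N8-C9 measuring 1.96 Å, with N8-C9 measuring 1.48 Å at the product end of the path. The blind forecast of 2.08 Å for N8-C9 at the transition state proved 0.12 Å too long, which counts as a hit.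

What does it cost to reach this geometry? Energies enter at this point, and here the level is M06-2X/def2-TZVP//B3LYP-D3(BJ)/def2-SVP in the gas phase, energies are told in enthalpy and a barrier is measured from the complex of the two partners, save where something else is named. The two partners pay unequally for their shapes: the electronic distortion energy of partner B at B3LYP-D3(BJ)/def2-SVP in the gas phase, 7.5 kcal/mol, is smaller than that of partner A, 23.9 kcal/mol. Against this stands an electronic interaction energy of -22.2 kcal/mol between the two distorted partners at the transition state at B3LYP-D3(BJ)/def2-SVP in the gas phase. The step as a whole comes to a -16.3 kcal/mol reaction energy in enthalpy between the minima at the two ends of the path at M06-2X/def2-TZVP//B3LYP-D3(BJ)/def2-SVP in the gas phase. How high is the climb? One measure of it is a barrier of 9.3 kcal/mol in electronic energy above the separated molecules at B3LYP-D3(BJ)/def2-SVP in the gas phase. The second measure is a barrier of 24.5 kcal/mol in enthalpy above the complex of the two partners at M06-2X/def2-TZVP//B3LYP-D3(BJ)/def2-SVP in the gas phase. The blind forecast of 21.0 kcal/mol for the barrier in enthalpy above the complex of the two partners at M06-2X/def2-TZVP//B3LYP-D3(BJ)/def2-SVP in the gas phase proved 3.5 kcal/mol too low.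

The remaining question concerns how far the bonds have come at the saddle point, and by bond order is meant the Wiberg bond order in the IAO basis, by charge the IAO charge, at B3LYP-D3(BJ)/def2-SVP. Along the path the bonds change in one stage. The forming bonds stand at an N2-C1 bond order of 0.28 at the transition state and an N8-C9 bond order of 0.48. The bonds of the two partners show an N2-N5 bond order of 1.39, a C1-C9 bond order of 1.44 and an N8-N5 bond order of 2.06. The pair of forming bonds has a synchronicity of 0.76 at the transition state. At the transition state, N8-C9 is further along than N2-C1. N2-C1 has made 29% of its change in bond order at the transition state, and N8-C9 has made 47% of its change in bond order. The two forming bonds have made 38% of their change in bond order on average. The blind forecast that the transition state would be central does not hold: the transition state is early.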